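Look at the drawing of the bromo case, `Br[C:9]([CH:6]=[CH2:2])=[CH2:3].O=C[CH:7]=[CH2:1]>>O=C[C@H:7]1[CH2:3][C:9](Br)=[CH:6][CH2:2][CH2:1]1`, and go round the reacting carbons one at a time. C1 is the bare methylene end of `[CH2:1]=[CH:7]C=O`, and C7, the carbon joined to it, carries the aldehyde group. On the diene `[CH2:2]=[CH:6][C:9](=[CH2:3])Br`, C2 and C3 are the two methylene ends, C6 carries one hydrogen, and C9 carries the bromine. Each of the ten members has its own group on C9, and everything else in the two molecules is drawn the same. C9 is bonded straight to C3 and to C6, and C6 is bonded to C2. So the group stands on the carbon next to C3, while C6 lies between it and C2.

All ten share the same bond changes as drawn. C2-C1 forms and C3-C7 forms, closing a ring of six atoms. C2-C6 drops to a single bond, C9-C3 drops to a single bond, C1-C7 drops to a single bond, and C6-C9 rises to a double bond. The product `O=C[C@@H:7]1[CH2:1][CH2:2][CH:6]=[C:9](Br)[CH2:3]1` keeps the group on C9, now on the ring double bond, and the aldehyde group stays on C7, with C3 between those two carbons.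

Sorting by the atom that ties the group to C9 gives four sets. Bromo, chloro and fluoro put a halogen there, as in `C=CC(=C)Cl` and `C=CC(=C)F`. Methyl, ethyl, cyclopropyl and trifluoromethyl tie on through carbon, as in `C=CC(=C)C`, `C=CC(=C)CC`, `C=CC(=C)C1CC1` and `C=CC(=C)C(F)(F)F`. Methoxy and acetoxy tie on through oxygen, `C=CC(=C)OC` and `C=CC(=C)OC(C)=O`, and methylsulfonyl ties on through sulfur, `C=CC(=C)S(C)(=O)=O`.

Three things are open. How much energy do the ten ring closures give off? How high is the climb to each saddle point? And which other quantity changes from member to member along with that climb?

Start with the products. As for the energies, the level is ωB97M-V/def2-TZVP//B3LYP-D3(BJ)/def2-SVP in the gas phase and the energies are given in electronic energy, unless something else is named; a barrier is counted from the separated molecules. Each member's transition state is the exo one; the endo paths are not compared here. The calculation finds a reaction energy for the bromo member of -46.8 kcal/mol in electronic energy between the separate, relaxed molecules of the two sides at ωB97M-V/def2-TZVP//B3LYP-D3(BJ)/def2-SVP in the gas phase and a reaction energy for the chloro member of -46.6 kcal/mol in electronic energy between the separate, relaxed molecules of the two sides at ωB97M-V/def2-TZVP//B3LYP-D3(BJ)/def2-SVP in the gas phase. Moving to carbon on C9, there is a reaction energy for the methyl member of -45.6 kcal/mol in electronic energy between the separate, relaxed molecules of the two sides at ωB97M-V/def2-TZVP//B3LYP-D3(BJ)/def2-SVP in the gas phase, and next to it stands a reaction energy for the trifluoromethyl member of -48.9 kcal/mol in electronic energy between the separate, relaxed molecules of the two sides at ωB97M-V/def2-TZVP//B3LYP-D3(BJ)/def2-SVP in the gas phase. The ethyl group on C9 comes with a reaction energy for the ethyl member of -46.0 kcal/mol in electronic energy between the separate, relaxed molecules of the two sides at ωB97M-V/def2-TZVP//B3LYP-D3(BJ)/def2-SVP in the gas phase. With oxygen on C9, the structures carry a reaction energy for the methoxy member of -45.4 kcal/mol in electronic energy between the separate, relaxed molecules of the two sides at ωB97M-V/def2-TZVP//B3LYP-D3(BJ)/def2-SVP in the gas phase and a reaction energy for the acetoxy member of -48.4 kcal/mol in electronic energy between the separate, relaxed molecules of the two sides at ωB97M-V/def2-TZVP//B3LYP-D3(BJ)/def2-SVP in the gas phase. The three-membered ring on C9 brings a reaction energy for the cyclopropyl member of -45.9 kcal/mol in electronic energy between the separate, relaxed molecules of the two sides at ωB97M-V/def2-TZVP//B3LYP-D3(BJ)/def2-SVP in the gas phase. Back among the halogens, there is a reaction energy for the fluoro member of -45.7 kcal/mol in electronic energy between the separate, relaxed molecules of the two sides at ωB97M-V/def2-TZVP//B3LYP-D3(BJ)/def2-SVP in the gas phase. Sulfur on C9 comes with a reaction energy for the methylsulfonyl member of -50.5 kcal/mol in electronic energy between the separate, relaxed molecules of the two sides at ωB97M-V/def2-TZVP//B3LYP-D3(BJ)/def2-SVP in the gas phase.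

Set these ten values against the climb to the saddle point and ask how the two run. Across the series the barrier in electronic energy above the separated molecules at ωB97M-V/def2-TZVP//B3LYP-D3(BJ)/def2-SVP in the gas phase goes up as the reaction energy in electronic energy between the separate, relaxed molecules of the two sides at ωB97M-V/def2-TZVP//B3LYP-D3(BJ)/def2-SVP in the gas phase goes up. A line through the 10 members gives the barrier in electronic energy above the separated molecules at ωB97M-V/def2-TZVP//B3LYP-D3(BJ)/def2-SVP in the gas phase a slope of 1.0 kcal/mol per kcal/mol against the reaction energy in electronic energy between the separate, relaxed molecules of the two sides at ωB97M-V/def2-TZVP//B3LYP-D3(BJ)/def2-SVP in the gas phase, with r squared 0.88 and a scatter of 0.6 kcal/mol. A line deserves a test: leave one member out and let the others place it. A line against the reaction energy in electronic energy between the separate, relaxed molecules of the two sides at ωB97M-V/def2-TZVP//B3LYP-D3(BJ)/def2-SVP in the gas phase that was fitted without the methylsulfonyl member puts the barrier in electronic energy above the separated molecules at ωB97M-V/def2-TZVP//B3LYP-D3(BJ)/def2-SVP in the gas phase of that member at 13.3 kcal/mol, which came out 1.0 kcal/mol too low.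

Now the barriers themselves, two members at a time. For bromo and chloro, the barrier in electronic energy above the separated molecules at ωB97M-V/def2-TZVP//B3LYP-D3(BJ)/def2-SVP in the gas phase for the bromo member, 17.5 kcal/mol, and that for the chloro member, 17.9 kcal/mol, are about the same. With a carbon group on C9, the barrier in electronic energy above the separated molecules at ωB97M-V/def2-TZVP//B3LYP-D3(BJ)/def2-SVP in the gas phase for the trifluoromethyl member, 15.8 kcal/mol, is lower than that for the methyl member, 18.7 kcal/mol. Ethyl and methoxy make a pair of carbon against oxygen: the barrier in electronic energy above the separated molecules at ωB97M-V/def2-TZVP//B3LYP-D3(BJ)/def2-SVP in the gas phase for the methoxy member, 20.3 kcal/mol, is higher than that for the ethyl member, 17.8 kcal/mol. Acetoxy and cyclopropyl make another such pair: the barrier in electronic energy above the separated molecules at ωB97M-V/def2-TZVP//B3LYP-D3(BJ)/def2-SVP in the gas phase for the cyclopropyl member, 17.7 kcal/mol, is higher than that for the acetoxy member, 15.0 kcal/mol. That leaves fluoro and methylsulfonyl: the barrier in electronic energy above the separated molecules at ωB97M-V/def2-TZVP//B3LYP-D3(BJ)/def2-SVP in the gas phase for the methylsulfonyl member, 14.3 kcal/mol, is lower than that for the fluoro member, 19.1 kcal/mol. Across all ten members the calculation shows a range of 6.0 kcal/mol between the lowest and the highest value of the barrier in electronic energy above the separated molecules at ωB97M-V/def2-TZVP//B3LYP-D3(BJ)/def2-SVP in the gas phase in the series.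

Does the reaction energy go along with the barrier here? Among the ten members, in every pair that differs in both, the lower barrier in electronic energy above the separated molecules at ωB97M-V/def2-TZVP//B3LYP-D3(BJ)/def2-SVP in the gas phase goes with the lower reaction energy between the separate, relaxed molecules of the two sides; in seven further pairs the barrier differs though the reaction energy does not. Next come the structures at the saddle point. For a reading of bonds and charges, by bond order is meant the Wiberg bond order in the IAO basis, by charge the IAO charge, at B3LYP-D3(BJ)/def2-SVP. Where on the path does the saddle point fall? The transition state is early in all ten members. Which of the two new bonds has come further? Take one halogen and one oxygen group: C2-C1 is further along than C3-C7 at the transition state of the bromo member, and at the transition state of the methoxy member, C2-C1 is further along than C3-C7.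

The distance to read across the members is C2-C1. The optimised structures have C2-C1 at 2.09 Å at the transition state of the bromo member, C2-C1 at 2.08 Å at the transition state of the chloro member and C2-C1 at 2.06 Å at the transition state of the methyl member. The next three give C2-C1 at 2.11 Å at the transition state of the trifluoromethyl member, C2-C1 at 2.07 Å at the transition state of the ethyl member and C2-C1 at 2.01 Å at the transition state of the methoxy member. Then come C2-C1 at 2.06 Å at the transition state of the acetoxy member, C2-C1 at 2.07 Å at the transition state of the cyclopropyl member and C2-C1 at 2.05 Å at the transition state of the fluoro member. Methylsulfonyl comes in with C2-C1 at 2.16 Å at the transition state of the methylsulfonyl member.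

Does the C2-C1 distance go along with the barrier? Among the ten members, in every pair that differs in both, the lower barrier in electronic energy above the separated molecules at ωB97M-V/def2-TZVP//B3LYP-D3(BJ)/def2-SVP in the gas phase goes with the longer C2-C1 distance at the transition state; in twelve further pairs the barrier differs though that distance does not. Now the charge on C3, the carbon next to C9. The same order of members gives C3 with a charge of -0.26 e at the transition state of the bromo member, C3 with a charge of -0.27 e at the transition state of the chloro member and C3 with a charge of -0.26 e at the transition state of the methyl member. The list goes on with C3 with a charge of -0.24 e at the transition state of the trifluoromethyl member, C3 with a charge of -0.26 e at the transition state of the ethyl member and C3 with a charge of -0.33 e at the transition state of the methoxy member. Then come C3 with a charge of -0.28 e at the transition state of the acetoxy member, C3 with a charge of -0.26 e at the transition state of the cyclopropyl member and C3 with a charge of -0.31 e at the transition state of the fluoro member. Sulfur on C9 goes with C3 with a charge of -0.24 e at the transition state of the methylsulfonyl member.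

Does the charge on C3 go along with the barrier? Among the ten members, in every pair that differs in both, the lower barrier in electronic energy above the separated molecules at ωB97M-V/def2-TZVP//B3LYP-D3(BJ)/def2-SVP in the gas phase goes with the less negative charge on C3 at the transition state; in sixteen further pairs the barrier differs though that charge does not.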